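`C[C:1](=[CH2:8])[C:9](C)=[O:6].C1C[CH:2]=[CH:7]O1`

Methyl groups sit on two of the reacting carbons, C1 and C9, in `C[C:1](=[CH2:8])[C:9](C)=[O:6].C1C[CH:2]=[CH:7]O1>>C[C:1]1=[C:9](C)[O:6][C@H:7]2OCC[C@H:2]2[CH2:8]1`. As drawn, from left to right, this step is a hetero-Diels-Alder reaction of a heterodiene with an alkene. The heterodiene `[CH2:8]=[C:1](C)[C:9](C)=[O:6]` supplies the reacting chain O6, C9, C1 and C8. O6 is the carbonyl oxygen, double-bonded to C9. C9 bears one methyl group and is joined by a single bond to C1. C1 carries the other methyl group and a double bond to C8, a terminal methylene carbon with two hydrogens. The alkene `[CH:2]1=[CH:7]OCC1` is a dihydrofuran, a five-membered ring of one oxygen, two methylene carbons and the alkene carbons C2 and C7, each of which has one hydrogen. C7 is bonded to the ring oxygen, and C2 to a ring methylene group. Two bonds form between the molecules: C8-C2 joins the methylene end of the heterodiene to the alkene carbon next to the ring methylene group, and O6-C7 joins the carbonyl oxygen to the alkene carbon next to the ring oxygen. C8-C1 drops to a single bond, C9-O6 drops to a single bond, and C2-C7 drops to a single bond. C1-C9 rises to a double bond. At the transition state the reacting atoms form a ring of six atoms, and the shape is exo. The product `C[C:1]1=[C:9](C)[O:6][C@H:7]2OCC[C@H:2]2[CH2:8]1` has a new six-membered ring containing O6, fused to the five-membered ring through C2 and C7. C7 now bears two oxygens and one hydrogen, C2 bears C8 and one hydrogen, and the two methyl groups stand on the new double bond. The geometries come from B3LYP-D3(BJ)/def2-SVP; the barriers, electronic energies in the gas phase, count from the separated molecules. +4.2 kcal/mol: by so much this step's barrier moves from B3LYP-D3(BJ)/def2-SVP, 15.3 kcal/mol, to B3LYP-D3(BJ)/def2-TZVP, 19.5 kcal/mol. Eight of ten of the 153 steps of its class computed alike show a move between +3.0 kcal/mol and +4.5 kcal/mol, with a median of +3.8 kcal/mol: this step lies inside that span. The barrier at B3LYP-D3(BJ)/def2-SVP with the class's median added came within 0.8 kcal/mol of the barrier at B3LYP-D3(BJ)/def2-TZVP in eight of ten or more of these steps: allow for as much on a next step of the class. This step's own sum, 19.1 kcal/mol, misses its barrier at B3LYP-D3(BJ)/def2-TZVP by 0.4 kcal/mol: within the allowance.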